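Question: for the step `C[Si](C)(C)C[C:1]1=[CH:3][CH:9]=[CH:8][C@@H:2]1[SiH3:6]>>C[Si](C)(C)C[C:1]1=[CH:2][C@@H:8]([SiH3:6])[CH:9]=[CH:3]1`, which bonds change, how high is the barrier, where does the transition state lie, and what becomes of the two bonds to silicon along the way?

Answer. Begin with the reactant as drawn. The ring holds five carbons: C1, C3, C9, C8 and C2. C2 is the one tetrahedral ring carbon. It bears the silyl group through Si6 together with one hydrogen, and its ring neighbours are C1 and C8. Si6 itself carries three hydrogens. C1 carries the trimethylsilylmethyl group and no hydrogen, and it is doubly bonded to C3. The side chain reaches C1 through its methylene carbon, so the trimethylsilyl end stands one atom away from the ring. The second ring double bond joins C9 and C8, so C8 is a trigonal carbon right next to the silyl-bearing centre, with one hydrogen of its own. C3 and C9 each have one hydrogen and no substituent.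

In the product as drawn, the silyl group sits on C8, now the tetrahedral ring carbon. The double bonds join C1 to C2 and C9 to C3, and the trimethylsilylmethyl group still stands on C1. Comparing the two drawings gives the list of changes. Si6-C8 forms and Si6-C2 breaks. C2-C1 rises to a double bond, and so does C9-C3. C8-C9 drops to a single bond, and so does C3-C1.

As drawn, from left to right, this step is a [1,5]-sigmatropic shift of a silyl group around a cyclopentadiene ring.

From these structures one would expect a bridged transition state, with silicon partly bonded to both C2 and C8. The forecaster reasoned that a large, polarisable silicon with long bonds to carbon would bridge the two carbons easily. Si6-C2 should stretch as Si6-C8 shortens, with neither bond expected to precede the other. The path should hold no intermediate and should run in a single stage. The forecaster judged that the trimethylsilylmethyl group on C1 would take no direct part in the bond changes and would alter the energies of both ends only slightly. A concerted step close to thermoneutral should then place the transition state centrally along the path. The forecaster argued that long, soft silicon-carbon bonds would tolerate the bridged geometry and that the barrier should be easy to cross.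

Now the path, from the reactant end to the product end. One convention comes ahead of any energy: barriers are counted from the minimum at the reactant end of the path; unless something else is named they are given in electronic energy, in the gas phase, at B3LYP-D3(BJ)/def2-SVP. By bond order is meant the Wiberg bond order in the IAO basis. The quantities to watch are the two contacts of Si6, one to the carbon it is leaving and one to the carbon it is reaching. Along the climb, at 26% of the stretch of the path in which the bonds change the electronic energy at B3LYP-D3(BJ)/def2-SVP in the gas phase is 10.3 kcal/mol above the minimum at the reactant end of the path, with Si6-C8 at 2.33 Å (bond order 0.18), Si6-C2 at 1.99 Å (0.70).

Where does the transition state lie? The transition state lies at 45% of the stretch of the path in which the bonds change. The blind forecast that the transition state would be central holds: judged by how far the bond changes have come, the transition state is central.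

How high does it stand? The climb comes out as a 15.1 kcal/mol barrier in electronic energy above the minimum at the reactant end of the path at B3LYP-D3(BJ)/def2-SVP in the gas phase. Beside it stands a 13.5 kcal/mol barrier in electronic energy above the minimum at the reactant end of the path at ωB97M-V/def2-TZVP//B3LYP-D3(BJ)/def2-SVP in the gas phase. On the height itself, the blind forecast of 14.0 kcal/mol for the barrier in electronic energy above the minimum at the reactant end of the path at B3LYP-D3(BJ)/def2-SVP in the gas phase lies 1.1 kcal/mol under the calculated value and counts as a hit.

Do the two bonds to silicon change one after the other, or at one time? The progress of each bond is the thing to read: Si6-C8 is half changed at 44% of the stretch of the path in which the bonds change, and Si6-C2 is half changed at 45% of that stretch. The blind forecast that the two bonds would change together along the path is left without a verdict here. As for the profile between the two ends, the forecast that the path would run in one stage holds: the path has a single stage.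

Then, on the other side of the saddle point, the same two contacts of Si6 are the ones to read again: at 98% of the stretch of the path in which the bonds change the electronic energy at B3LYP-D3(BJ)/def2-SVP in the gas phase is 3.8 kcal/mol above the minimum at the reactant end of the path, with Si6-C8 at 1.93 Å (bond order 0.78), Si6-C2 at 2.57 Å (0.07). At 98% of that stretch the path is not yet at its end: the energy there lies 3.3 kcal/mol above the minimum at the product end of the path. The calculation gives a reaction energy in electronic energy between the minima at the two ends of the path at B3LYP-D3(BJ)/def2-SVP in the gas phase that comes to 0.5 kcal/mol.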